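`C[C@@H:8]1[C:3](C(F)(F)F)=[CH:5][CH2:2][S:6]1(=O)=O`

A methyl group sits on C8 and a trifluoromethyl group on C3, two neighbouring carbons of the ring in this step: `C[C@@H:8]1[C:3](C(F)(F)F)=[CH:5][CH2:2][S:6]1(=O)=O>>C/[CH:8]=[C:3](/C(F)(F)F)[CH:5]=[CH2:2].O=[S:6]=O`. The ring on the left has five members. S6 is bonded to C8 and C2 and carries two oxygen atoms. C3 and C5 share the ring double bond. C5 carries one hydrogen, and C2 is a methylene end with no group on it. C8 also carries one hydrogen and is drawn with a fixed configuration.

What must change to get from left to right? C8-S6 and C2-S6 break, so S6 leaves with its two oxygen atoms. C8-C3 and C5-C2 rise to double bonds, and C3-C5 drops to a single bond. On the right the methyl group stands on C8, at one end of the diene, and the trifluoromethyl group stands on C3, one of its inner carbons. Sulfur dioxide stands beside the diene as a separate molecule. As drawn, from left to right, this step is a cheletropic loss of sulfur dioxide from a 3-sulfolene to a diene.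

What would one expect from the structures alone? The forecaster reasoned that sulfur dioxide would leave as a closed-shell molecule with no radicals or ions on the way. It expected a single transition state and a path in one stage.

Which bond should go first? The forecaster thought C8-S6 would be the weaker bond, on the more substituted carbon. It reasoned that the methyl group would support the electron deficiency developing at C8. It expected C8-S6 to change before C2-S6.

Where should the top of the path lie? The forecaster reasoned that losing sulfur dioxide would cost electronic energy, so it expected a central transition state.

And how high should that top be? The forecaster reasoned that the gain of conjugation and the weakened bond at C8 would help. It expected the trifluoromethyl group to oppose them slightly, and it guessed a definite figure.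

Now to the path itself. Energies are given in electronic energy at B3LYP-D3(BJ)/def2-SVP in the gas phase, unless something else is named, and a barrier is counted from the minimum at the reactant end of the path, and the bond orders are of Wiberg's kind, in the IAO basis.

Where do the two bonds to sulfur stand near the reactant end of the stretch? At 1% of the stretch of the path in which the bonds change the electronic energy at B3LYP-D3(BJ)/def2-SVP in the gas phase is 7.1 kcal/mol above the minimum at the reactant end of the path, with C8-S6 at 1.89 Å (bond order 0.68), C2-S6 at 1.89 Å (0.70).

Next comes the top of the climb. Where along the stretch does the transition state lie? The transition state comes at 51% of the stretch of the path in which the bonds change. What do the two bonds to sulfur look like at that place? At 51% of the stretch of the path in which the bonds change the electronic energy at B3LYP-D3(BJ)/def2-SVP in the gas phase is 23.8 kcal/mol above the minimum at the reactant end of the path, with C8-S6 at 2.34 Å (bond order 0.32), C2-S6 at 2.40 Å (0.30). The blind forecast that the transition state would be central holds: judged by how far the bond changes have come, the transition state is central.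

How high is this saddle point? The climb comes out as a 23.8 kcal/mol barrier in electronic energy above the minimum at the reactant end of the path at B3LYP-D3(BJ)/def2-SVP in the gas phase. Beside it stands a 38.1 kcal/mol barrier in electronic energy above the minimum at the reactant end of the path at ωB97M-V/def2-TZVP//B3LYP-D3(BJ)/def2-SVP in the gas phase. On the height itself, the blind forecast of 33.0 kcal/mol for the barrier in electronic energy above the minimum at the reactant end of the path at B3LYP-D3(BJ)/def2-SVP in the gas phase came out 9.2 kcal/mol too high.

Do the two carbon-sulfur bonds change together or one after the other? C8-S6 is half changed at 47% of the stretch of the path in which the bonds change, and C2-S6 is half changed at 44% of that stretch. As for the sequence, the blind forecast that C8-S6 would change before C2-S6 along the path stays open: the calculation does not settle it.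

How many stages does the path have? The forecast that the path would run in one stage holds: the path runs in one stage.

What remains is the close of the stretch, with the two bonds to sulfur read once more. At 100% of the stretch of the path in which the bonds change the electronic energy at B3LYP-D3(BJ)/def2-SVP in the gas phase is 13.3 kcal/mol above the minimum at the reactant end of the path, with C8-S6 at 2.87 Å (bond order 0.05), C2-S6 at 2.89 Å (0.05). At 100% of that stretch the path is not yet at its end: the energy there lies 12.4 kcal/mol above the minimum at the product end of the path. The calculation gives a 0.9 kcal/mol reaction energy in electronic energy between the minima at the two ends of the path at B3LYP-D3(BJ)/def2-SVP in the gas phase. This step's reaction energy is better taken from ωB97M-V/def2-TZVP, which on the same geometries gives +12.7 kcal/mol.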